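The ring of atoms in which the bonds change at the saddle point of `C[C:1](C)(C)[NH:7][CH2:6][N:3]=O>>C[C:1](C)(C)[N:3]=O.[NH:7]=[CH2:6]` has four members: C1, N7, C6 and N3. A carbon-nitrogen bond forms, two carbon-nitrogen bonds break and a carbon-nitrogen single bond becomes a double bond: this pattern the step shares with the other members of its class, steps that start from one molecule, all from a public data set, all recomputed at one level. In the steps of one class the same bonds change and the same ones share an atom; the members have at most 10 non-hydrogen atoms.

What is the starting molecule? It is an open-chain secondary amine, and the methylene carbon on its nitrogen carries a nitroso group.

What sits at each reacting atom? C1 is a quaternary carbon with three methyl groups, and its fourth bond goes to N7. N7 carries one hydrogen and links C1 to C6. C6 has two hydrogens and stands between N7 and N3. N3 is the nitrogen of the nitroso group, bound to C6 and double-bonded to oxygen.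

Which bonds change? C1-N7 breaks, and C6-N3 breaks. C1-N3 forms. C6-N7 rises to a double bond.

What comes out? Two molecules leave the step. One is a nitroso compound, whose new C1-N3 bond gives C1 the nitroso nitrogen in place of the amine nitrogen. The other is methanimine, with a new double bond between C6 and N7. In it, C6 bears two hydrogens and N7 bears one.

The two barriers told here count from the minimum at the reactant end of the path; in this class one molecule passes through the saddle point; all at B3LYP-D3(BJ)/def2-SVP, geometries and harmonic frequencies too, as an ideal gas at 298.15 K and 1 atm. The Gibbs free energy of activation is the electronic barrier plus the changes in zero-point energy and thermal enthalpy, plus the entropy term, which is minus the temperature times the change in entropy. The electronic barrier of this step, 64.8 kcal/mol, becomes 62.9 kcal/mol in free energy: the correction amounts to -1.9 kcal/mol. -1.9 kcal/mol is the median correction over 156 of the class's steps, and -3.6 kcal/mol to -0.6 kcal/mol holds four in five of them; the step told here lies inside that range. With only the electronic barrier of a further step in hand: take off 1.9 kcal/mol, keep 1.7 kcal/mol as margin; at least four of five counted steps lay inside. Here: 64.8 kcal/mol less 1.9 kcal/mol leaves 62.9 kcal/mol, against 62.9 kcal/mol computed: 0.0 kcal/mol apart, inside the margin. This step's electronic barrier is better taken from ωB97M-V/def2-TZVP, which on the same geometries gives 74.1 kcal/mol.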